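`COc1ccc([C:8]2=[CH:6][C@H:9](C)[O:7][C:5](=O)[CH2:1]2)cc1`

A para-methoxyphenyl ring sits on C8, and C8 carries the ring double bond to C6. C9 bears a methyl group and is bonded to the ring oxygen O7. C5 holds the carbonyl oxygen and stands between O7 and the methylene carbon C1. The ring as drawn has six atoms.

What does the step do to these atoms? The step as drawn is `COc1ccc([C:8]2=[CH:6][C@H:9](C)[O:7][C:5](=O)[CH2:1]2)cc1>>COc1ccc([C:8](/[CH:6]=[CH:9]\C)=[CH2:1])cc1.O=[C:5]=[O:7]`. As drawn, from left to right, this step is a retro-hetero-Diels-Alder loss of carbon dioxide from a 3,6-dihydro-2-pyranone to a diene. C1-C5 and C9-O7 break. C1-C8 and C6-C9 each rise to a double bond, O7-C5 rises to a double bond, and C8-C6 drops to a single bond.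

How hard should this be from the structures alone? The forecaster pictured a saddle point with two partly broken bonds and only partial pi stabilisation. It expected conjugation with the methoxyphenyl ring to ease the climb somewhat. The forecaster judged that the cost of the two bonds should outweigh that help.

And where should the step end? The forecaster reasoned that the step gives up two sigma bonds and the ring. It expected the very stable carbon dioxide and the conjugated diene to offset that cost, with a final balance slightly uphill.

How high is the saddle point? What follows is electronic energy at ωB97M-V/def2-TZVP on geometries from B3LYP-D3(BJ)/def2-SVP in the gas phase wherever nothing else is named, with each barrier counted from the reactant at its lowest located minimum. The calculation finds a barrier in electronic energy above the reactant at its lowest located minimum at ωB97M-V/def2-TZVP//B3LYP-D3(BJ)/def2-SVP in the gas phase that comes to 47.7 kcal/mol. The blind forecast of 38.0 kcal/mol for the barrier in electronic energy above the reactant at its lowest located minimum at ωB97M-V/def2-TZVP//B3LYP-D3(BJ)/def2-SVP in the gas phase lies 9.7 kcal/mol under the calculated value.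

Does the number stay put from one kind of energy to the next? Zero-point energy comes in with a barrier in electronic energy with zero-point energy above the reactant at its lowest located minimum at ωB97M-V/def2-TZVP//B3LYP-D3(BJ)/def2-SVP in the gas phase that comes to 45.3 kcal/mol. Enthalpy brings a barrier in enthalpy above the reactant at its lowest located minimum at ωB97M-V/def2-TZVP//B3LYP-D3(BJ)/def2-SVP in the gas phase that comes to 45.5 kcal/mol.

The free energy of activation is the difference in Gibbs free energy between the saddle point and the reactant, the quantity that enters the rate of the step. The harmonic treatment yields a barrier in free energy (harmonic, 1 atm) above the reactant at its lowest located minimum at ωB97M-V/def2-TZVP//B3LYP-D3(BJ)/def2-SVP in the gas phase that comes to 45.2 kcal/mol. On the molar standard state it yields a barrier in free energy (harmonic, 1 M) above the reactant at its lowest located minimum at ωB97M-V/def2-TZVP//B3LYP-D3(BJ)/def2-SVP in the gas phase that comes to 45.2 kcal/mol. The treatment of low modes gives a barrier in free energy (low modes after Grimme, 1 atm) above the reactant at its lowest located minimum at ωB97M-V/def2-TZVP//B3LYP-D3(BJ)/def2-SVP in the gas phase that comes to 45.2 kcal/mol, and its molar counterpart gives a barrier in free energy (low modes after Grimme, 1 M) above the reactant at its lowest located minimum at ωB97M-V/def2-TZVP//B3LYP-D3(BJ)/def2-SVP in the gas phase that comes to 45.2 kcal/mol.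

What do other levels say on the same structures? Side by side, with the saddle point and the minima on both sides kept as optimised at B3LYP-D3(BJ)/def2-SVP, the barrier in electronic energy above the reactant at its lowest located minimum in the gas phase comes to 40.9 kcal/mol at B3LYP-D3(BJ)/def2-SVP, 51.3 kcal/mol at M06-2X/6-31G(d), 44.9 kcal/mol at ωB97X-D/6-311+G(d,p) and 47.7 kcal/mol at ωB97M-V/def2-TZVP. Two of these levels also stand as shifts: going from B3LYP-D3(BJ)/def2-SVP to M06-2X/6-31G(d)//B3LYP-D3(BJ)/def2-SVP, in electronic energy in the gas phase, raises the barrier, counted from the reactant at its lowest located minimum, by 10.5 kcal/mol, and going from B3LYP-D3(BJ)/def2-SVP to ωB97X-D/6-311+G(d,p)//B3LYP-D3(BJ)/def2-SVP, in electronic energy in the gas phase, raises the barrier, counted from the reactant at its lowest located minimum, by 4.0 kcal/mol.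

Does a continuum medium move the barrier? For the polar medium, going from the gas phase to a conductor-like polarizable continuum model of acetonitrile at B3LYP-D3(BJ)/def2-SVP, in electronic energy, lowers the barrier, counted from the reactant at its lowest located minimum, by 4.5 kcal/mol, and going from the gas phase to the SMD (solvation model based on density) continuum model of acetonitrile at B3LYP-D3(BJ)/def2-SVP, in electronic energy, lowers the barrier, counted from the reactant at its lowest located minimum, by 3.5 kcal/mol. For the other medium, going from the gas phase to a conductor-like polarizable continuum model of toluene at B3LYP-D3(BJ)/def2-SVP, in electronic energy, lowers the barrier, counted from the reactant at its lowest located minimum, by 2.3 kcal/mol, and going from the gas phase to the SMD (solvation model based on density) continuum model of toluene at B3LYP-D3(BJ)/def2-SVP, in electronic energy, lowers the barrier, counted from the reactant at its lowest located minimum, by 1.6 kcal/mol.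

Where does the step lead? The path ends with a 2.0 kcal/mol reaction energy in electronic energy between the minima at the two ends of the path at ωB97M-V/def2-TZVP//B3LYP-D3(BJ)/def2-SVP in the gas phase. The geometry's own method shows a 1.3 kcal/mol reaction energy in electronic energy between the minima at the two ends of the path at B3LYP-D3(BJ)/def2-SVP in the gas phase. The separated products show a 6.6 kcal/mol reaction energy in electronic energy between the separate, relaxed molecules of the two sides at ωB97M-V/def2-TZVP//B3LYP-D3(BJ)/def2-SVP in the gas phase. The blind forecast of 4.0 kcal/mol for the reaction energy in electronic energy between the separate, relaxed molecules of the two sides at ωB97M-V/def2-TZVP//B3LYP-D3(BJ)/def2-SVP in the gas phase lies 2.6 kcal/mol under the calculated value.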